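Start with what you can read off the drawing, `CC(C)[N:4]1C[CH2:3]1>>CC(C)[NH+:4]1C[CH-:3]1`: an isopropyl group stands on the reacting nitrogen N4, and the reacting carbon C3 is a methylene carbon of the ring, bonded directly to N4. The steps of one class all share one pattern of changing bonds between the same elements; in this step a hydrogen-nitrogen bond forms and a carbon-hydrogen bond breaks; the members are steps that start from one molecule, taken from two public data sets and computed anew. The class takes in which changing bonds share an atom and leaves out all else in a structure; in size the members go up to 9 non-hydrogen atoms.

What are you looking at on the left? A single neutral molecule, an aziridine: a three-membered ring made of N4, C3 and one other methylene carbon. N4 carries the isopropyl group through the carbon that also bears the two methyl groups, and N4 has no hydrogen of its own. C3 carries two hydrogens, and H3 is one of them. Between which atoms does that hydrogen travel? Between C3 and N4, two neighbours in the ring. C3-H3 breaks and N4-H3 forms in the same step. What is new on the right? N4 now bears the former H3 as its fourth bond, along with a formal positive charge, while C3 bears one hydrogen and a formal negative charge. How many molecules stand on the right? One, with the two opposite charges on bonded neighbours and a net charge of zero.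

Gas phase, electronic energies, barriers from the minimum at the reactant end of the path; the geometries come from B3LYP-D3(BJ)/def2-SVP. From M06-2X/def2-TZVP to ωB97M-V/def2-TZVP this step's barrier goes from 69.6 kcal/mol to 67.6 kcal/mol: by -2.0 kcal/mol. That move has a median of -1.2 kcal/mol in its class (223 steps computed alike) and runs from -2.5 kcal/mol to 0.0 kcal/mol in eight of ten: this step lies inside that span. Between M06-2X/def2-TZVP and ωB97M-V/def2-TZVP the class moves by -1.2 kcal/mol in the median, less than the scatter around it: what counts on a next step of this class computed alike is the allowance, 1.3 kcal/mol around the barrier at M06-2X/def2-TZVP with the median added: it held in eight of ten or more of these steps. This step's own barriers, 69.6 kcal/mol at M06-2X/def2-TZVP and 67.6 kcal/mol at ωB97M-V/def2-TZVP, differ by 2.0 kcal/mol; adding the median gives 68.4 kcal/mol and leaves 0.8 kcal/mol: within the allowance. This step is itself among the 223 steps counted.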